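`C[C:2]#[N+:7][N-:4][C:9](c1ccccc1F)=[CH2:6]`

Start with the groups, straight off the drawing: C2 carries a methyl group, C9 carries an ortho-fluorophenyl ring, and C6 is a terminal methylene end with two hydrogens, all in `C[C:2]#[N+:7][N-:4][C:9](c1ccccc1F)=[CH2:6]>>C[C:2]1=[N:7][N:4]=[C:9](c2ccccc2F)[CH2:6]1`. The step drawn here, read from left to right, is a 1,5-electrocyclisation of an N-vinyl nitrile imine.

The reactant is an open chain, read from the methyl end. C2 is triple-bonded to N7. N7 carries the formal plus charge and has a single bond to N4. N4 carries the formal minus charge and has a single bond to C9. C9 is double-bonded to C6. So five atoms make up the reacting chain, C2, N7, N4, C9 and C6, and its two ends, C2 and C6, are unconnected on the left. N7 and N4 bear no substituent at all. The fluorine stands on the aryl carbon next to the one bonded to C9, which puts it on the same side of the aryl ring as the reacting chain's attachment point and outside the chain itself.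

Each side of the arrow holds one molecule with the same atoms, and no hydrogen changes its place. The one bond that forms is C2-C6, which joins the two chain ends. No bond breaks as drawn. C9-C6 drops to a single bond. N4-C9 rises to a double bond. C2-N7 is triple on the left and double on the right. None of the bonds inside the methyl group or the aryl group changes.

New on the right is a neutral five-membered ring closed by C2-C6, with the methyl group on C2, the aryl group on C9, and C6 a ring methylene keeping its two hydrogens between them.

B3LYP-D3(BJ)/def2-SVP for energies, geometries and harmonic frequencies alike, an ideal gas at 298.15 K and 1 atm; in this class one molecule passes through the saddle point, and barriers count from the reactant at its lowest located minimum. The Gibbs free energy of activation is the electronic barrier plus the changes in zero-point energy and thermal enthalpy, plus the entropy term, which is minus the temperature times the change in entropy. The barrier goes from 19.7 kcal/mol in electronic energy to 21.0 kcal/mol in free energy: by +1.3 kcal/mol. By itself the entropy term is +2.8 kcal/mol: on one molecule's way to the saddle point, translation and nearly all rotation stay as they were. 99 reactions of the class are counted: their median correction is +0.7 kcal/mol, and four of five run from -0.1 kcal/mol to +1.2 kcal/mol; here it lies over that range. A margin of 0.8 kcal/mol around the electronic barrier plus 0.7 kcal/mol took in at least four in five of these reactions: keep it for a further reaction. This reaction's own sum, 20.4 kcal/mol, misses the computed 21.0 kcal/mol by 0.6 kcal/mol: inside the margin; the margin is the longer of that range's two sides from the median, so a reaction beyond the end nearer the median can still lie inside it.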